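Look first at what sits on the reacting atoms in `CO[c:4]1o[cH:9][cH:5][cH:6]1.COC(=O)OC[CH:1]=[O:2]>>COC(=O)OC[C@H:1]1[C@@H:9]2O[C@@:4](OC)([CH:6]=[CH:5]2)[O:2]1`. C4 of the furan ring carries a methoxy group beside the ring oxygen, and C9, on the other side of that oxygen, carries a hydrogen. The aldehyde carbon C1 holds a hydrogen and a methylene, and that methylene bears the carbonate group.

Which bonds must change? C9-C1 and C4-O2 form. C5-C6 rises to a double bond. C9-C5, C6-C4 and C1-O2 each drop to a single bond.

The step drawn here, read from left to right, is a hetero-Diels-Alder reaction of a diene with a heterodienophile.

The transition state is endo, and the reacting atoms form a ring of six atoms.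

How high should the climb be? From the structures you would expect the methoxy group on C4 to make the furan strongly electron rich. C9 should then be the nucleophilic end, and C1 should be the electrophilic end. The forecaster reasoned that this polarization should lower the barrier. The forecaster reasoned that the lost stabilization of the furan ring and the rigid bicyclic geometry should still keep the barrier up.

And the energy of the whole step? The forecaster reasoned that two new sigma bonds would be set against a lost carbonyl pi bond and the lost furan stabilization. It judged that a strong carbonyl pi bond would shrink the driving force. It reasoned that three oxygens on C4 would partly compensate. The forecaster expected the adduct to lie below the separated reactants.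

Now to the calculation. What follows is electronic energy at ωB97M-V/def2-TZVP on geometries from B3LYP-D3(BJ)/def2-SVP in the gas phase, with each barrier counted from the separated molecules, wherever nothing else is named. For the climb to the saddle point, you get a barrier of 11.4 kcal/mol at ωB97M-V/def2-TZVP//B3LYP-D3(BJ)/def2-SVP in the gas phase, in electronic energy, above the separated molecules. The blind forecast of 21.0 kcal/mol for the barrier in electronic energy above the separated molecules at ωB97M-V/def2-TZVP//B3LYP-D3(BJ)/def2-SVP in the gas phase came out 9.6 kcal/mol too high.

Is that the only number you can quote for this saddle point? Bring in zero-point energy and you have a barrier of 13.2 kcal/mol at ωB97M-V/def2-TZVP//B3LYP-D3(BJ)/def2-SVP in the gas phase, in electronic energy with zero-point energy, above the separated molecules. Enthalpy brings a barrier of 12.5 kcal/mol at ωB97M-V/def2-TZVP//B3LYP-D3(BJ)/def2-SVP in the gas phase, in enthalpy, above the separated molecules. What about free energy? Here you meet a barrier of 26.7 kcal/mol at ωB97M-V/def2-TZVP//B3LYP-D3(BJ)/def2-SVP in the gas phase, in free energy (harmonic, 1 atm), above the separated molecules.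

The next treatment takes each vibration's entropy between that of a harmonic oscillator and that of a free rotor, and the softer the vibration, the closer to the rotor. That treatment yields a barrier of 27.4 kcal/mol at ωB97M-V/def2-TZVP//B3LYP-D3(BJ)/def2-SVP in the gas phase, in free energy (low modes after Grimme, 1 atm), above the separated molecules.

What does the standard state do? The harmonic treatment now yields a barrier of 24.8 kcal/mol at ωB97M-V/def2-TZVP//B3LYP-D3(BJ)/def2-SVP in the gas phase, in free energy (harmonic, 1 M), above the separated molecules. Grimme's treatment yields a barrier of 25.5 kcal/mol at ωB97M-V/def2-TZVP//B3LYP-D3(BJ)/def2-SVP in the gas phase, in free energy (low modes after Grimme, 1 M), above the separated molecules.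

Where does the step lead? The calculation finds a reaction energy of -8.9 kcal/mol at ωB97M-V/def2-TZVP//B3LYP-D3(BJ)/def2-SVP in the gas phase, in electronic energy, between the separate, relaxed molecules of the two sides. The blind forecast of -9.0 kcal/mol for the reaction energy in electronic energy between the separate, relaxed molecules of the two sides at ωB97M-V/def2-TZVP//B3LYP-D3(BJ)/def2-SVP in the gas phase came out 0.1 kcal/mol too low, which counts as a hit. Then comes a reaction energy of -4.6 kcal/mol at ωB97M-V/def2-TZVP//B3LYP-D3(BJ)/def2-SVP in the gas phase, in electronic energy, between the minima at the two ends of the path. Last comes a reaction energy of 2.5 kcal/mol at B3LYP-D3(BJ)/def2-SVP in the gas phase, in electronic energy, between the minima at the two ends of the path.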